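`Fc1ccccc1/[CH:6]=[CH:5]/[CH2:1][S:7][C:9]#[N:4]`

Let us look at what is on the board. C6 carries the ortho-fluorophenyl ring and is joined by a double bond to C5. C5 in turn is bonded to C1, a methylene end, and C1 holds S7. S7 bears the cyano group, with C9 bonded to S7 and N4 at the far terminus. So the sulfur sits at one end of an allylic chain and the aryl ring at the other. We write the step as `Fc1ccccc1/[CH:6]=[CH:5]/[CH2:1][S:7][C:9]#[N:4]>>Fc1ccccc1[C@@H:6]([N:4]=[C:9]=[S:7])[CH:5]=[CH2:1]`. The step drawn here, read from left to right, is a [3,3]-sigmatropic rearrangement of an allylic cyanate or thiocyanate to an isocyanate or isothiocyanate. Reading the two sides, we see that N4-C6 forms and S7-C1 breaks. C1-C5 rises to a double bond, and C5-C6 drops to a single bond. C9-S7 rises to a double bond, and N4-C9 drops from a triple to a double bond. On the right, C6 holds the aryl ring, the isothiocyanate nitrogen and a vinyl group. The reacting atoms form a ring of six atoms at the transition state.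

What should we look for? The forecaster reasoned that the six-membered cyclic array would mean a single concerted passage with no intermediate. The forecaster thought that the cinnamyl-type fragment could spread positive charge onto the aryl ring. The forecaster argued that the thiocyanate would be a good leaving anion. The forecaster concluded that S7-C1 would change first, with N4-C6 still long at that stage. The forecaster reasoned that the gain from forming the isothiocyanate would be largely offset by the lost conjugation between alkene and aryl ring, so the transition state should sit near the middle of the path. The forecaster expected the aryl group on C6 to trim the barrier a little.

For the numbers that come, energies are given in electronic energy at B3LYP-D3(BJ)/def2-SVP in the gas phase, unless something else is named, and a barrier is counted from the minimum at the reactant end of the path. By bond order is meant the Wiberg bond order in the IAO basis, by charge the IAO charge.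

We keep our eyes on N4-C6 and S7-C1 as we walk the path: 50% into the stretch of the path in which the bonds change, the electronic energy at B3LYP-D3(BJ)/def2-SVP in the gas phase stands at 17.6 kcal/mol above the minimum at the reactant end of the path; N4-C6 is 2.16 Å long (bond order 0.28), S7-C1 is 2.80 Å long (0.22). Where does the transition state lie? The transition state lies at 53% of the stretch of the path in which the bonds change. The blind forecast that the transition state would be central holds: judged by how far the bond changes have come at the transition state, 55% on average (under 40% early, over 60% late), the transition state is central; the per cent of the stretch says where it lies on the way, which is another measure.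

Do N4-C6 and S7-C1 change together, or one after the other? S7-C1 reaches half of its change at 30% of the stretch of the path in which the bonds change, and N4-C6 reaches half of its change at 62% of that stretch. The blind forecast that S7-C1 would change before N4-C6 along the path holds: along the path S7-C1 changes before N4-C6. As to the number of stages, the forecast that the path would run in one stage holds: along the path the bonds change in one stage.

How high is the pass? The calculation gives a barrier of 26.2 kcal/mol in electronic energy above the minimum at the reactant end of the path at ωB97M-V/def2-TZVP//B3LYP-D3(BJ)/def2-SVP in the gas phase, and the path's own profile has a barrier of 17.7 kcal/mol in electronic energy above the minimum at the reactant end of the path at B3LYP-D3(BJ)/def2-SVP in the gas phase. The blind forecast of 27.0 kcal/mol for the barrier in electronic energy above the minimum at the reactant end of the path at B3LYP-D3(BJ)/def2-SVP in the gas phase came out 9.3 kcal/mol too high.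

Now N4-C6 and S7-C1 once more, on the far side of the top: 98% into the stretch of the path in which the bonds change, the electronic energy at B3LYP-D3(BJ)/def2-SVP in the gas phase stands at 2.7 kcal/mol above the minimum at the reactant end of the path; N4-C6 is 1.50 Å long (bond order 0.89), S7-C1 is 3.38 Å long (0.02). The point at 98% of that stretch is not the path's end: its energy stands 9.1 kcal/mol above the minimum at the product end of the path. The calculation finds a reaction energy of -6.4 kcal/mol in electronic energy between the minima at the two ends of the path at B3LYP-D3(BJ)/def2-SVP in the gas phase. B3LYP-D3(BJ)/def2-SVP puts this step's reaction energy too low: on the same geometries ωB97M-V/def2-TZVP gives -0.7 kcal/mol.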